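`C=C[C:7]#[N+:8][O-:2].C[C:9](c1ncco1)=[O:4]`

Start with the bonds: what do C7-O4 and O2-C9 have to do in `C=C[C:7]#[N+:8][O-:2].C[C:9](c1ncco1)=[O:4]>>C=C[C:7]1=[N:8][O:2][C@@:9](C)(c2ncco2)[O:4]1`, and what becomes of C7-N8 and O4-C9? As drawn, from left to right, this step is a 1,3-dipolar cycloaddition of a nitrile oxide to a carbonyl group.

What are the two molecules? One is the nitrile oxide: C7 carries a vinyl group and is triply bonded to N8, which bears a formal positive charge, and N8 is joined to O2, which bears a formal negative charge. The other is a ketone: its carbonyl carbon C9 carries a methyl group and an oxazole ring, attached through the ring carbon that stands between the ring nitrogen and the ring oxygen, and O4 is its carbonyl oxygen. You make two new bonds: C7-O4 forms, and O2-C9 forms. You break none outright. O4-C9 drops to a single bond, and C7-N8 ends as a double bond. What do you get? A neutral five-membered ring of C7, N8, O2, C9 and O4. And C9? It now holds four different groups, O2, O4, the methyl group and the oxazole ring, and the product is drawn as one configuration at that centre.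

Every structure stays as optimised in the gas phase; a solvent model changes the energy alone; barriers are told in electronic energy, at B3LYP-D3(BJ)/def2-SVP; every barrier is taken from the separated molecules. The barrier of this step is 8.1 kcal/mol in the gas phase, 11.2 kcal/mol in a conductor-like polarizable continuum model of acetonitrile: the change of medium shifts the barrier by +3.1 kcal/mol. Among the steps counted for the class, 72 in all, the shift of the barrier has +2.8 kcal/mol as its median and +2.3 kcal/mol to +3.5 kcal/mol as the span of eight in ten; this step, itself counted, lies within that span. Where a further step of this class comes in, the class's rule gives that step's barrier in the conductor-like model of acetonitrile as the one in the gas phase plus 2.8 kcal/mol; the margin on that is 0.7 kcal/mol, the farthest that the span runs from its median; the margin is on the shift alone, not on how true the continuum model is. Worked through for this step, 8.1 kcal/mol plus 2.8 kcal/mol equals 10.9 kcal/mol, beside 11.2 kcal/mol computed in the conductor-like model of acetonitrile, so that 0.3 kcal/mol lies between the two, inside the margin; had nothing been added, 3.1 kcal/mol would lie between the two.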